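What can be read off the drawings before any energy is asked for? In `COC(=O)[N-:9][N+:6](C)=[CH2:7]` the methylene carbon C7 is doubly bonded to the positively charged N6, which carries a methyl group, and N6 is joined to the negatively charged N9, which carries a methyl ester carbonyl. In `CS[C:1]#[C:3]C` the triple bond runs between C1, which bears a methylthio group, and C3, which bears a methyl group. C7-C3 forms and N9-C1 forms. The product `COC(=O)[N:9]1[N:6](C)[CH2:7][C:3](C)=[C:1]1SC` is a five-membered ring.

How high should the climb be? The forecaster reasoned that the alkyne would have to bend and that the ester would damp the nucleophilic character of N9, and it thought both would push the barrier up. It expected the sulfur lone pair to push electron density onto C3, so that C3 would pair with C7 and C1 would accept N9, and it judged that this charge match should bring the barrier down again. For the reaction energy the forecaster argued that trading two pi bonds for two sigma bonds should release much energy. It expected the lost stabilisation of the dipole and the closing of the ring to take some of that back.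

A number means nothing until its convention is fixed: barriers are counted from the separated molecules; unless something else is named they are given in electronic energy, in the gas phase, at ωB97M-V/def2-TZVP//B3LYP-D3(BJ)/def2-SVP. For this saddle point the calculation finds an 8.5 kcal/mol barrier in electronic energy above the separated molecules at ωB97M-V/def2-TZVP//B3LYP-D3(BJ)/def2-SVP in the gas phase. The blind forecast of 16.0 kcal/mol for the barrier in electronic energy above the separated molecules at ωB97M-V/def2-TZVP//B3LYP-D3(BJ)/def2-SVP in the gas phase was 7.5 kcal/mol too high. Across the whole step comes a reaction energy of -59.6 kcal/mol in electronic energy between the separate, relaxed molecules of the two sides at ωB97M-V/def2-TZVP//B3LYP-D3(BJ)/def2-SVP in the gas phase. On the energy of reaction, the blind forecast of -52.0 kcal/mol for the reaction energy in electronic energy between the separate, relaxed molecules of the two sides at ωB97M-V/def2-TZVP//B3LYP-D3(BJ)/def2-SVP in the gas phase was 7.6 kcal/mol too high.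

Is that the barrier? It depends on which kind of energy is meant. Vibrations come next: going from electronic energy to electronic energy with zero-point energy at B3LYP-D3(BJ)/def2-SVP in the gas phase raises the barrier, counted from the separated molecules, by 1.2 kcal/mol. As for thermal terms, going from electronic energy to enthalpy at B3LYP-D3(BJ)/def2-SVP in the gas phase moves the barrier, counted from the separated molecules, by 0.6 kcal/mol, which counts as about the same. The free energy is another matter, with a 24.3 kcal/mol barrier in free energy (harmonic, 1 atm) above the separated molecules at ωB97M-V/def2-TZVP//B3LYP-D3(BJ)/def2-SVP in the gas phase. What about soft vibrations? In the treatment after Grimme, the entropy of each vibration is placed between that of a harmonic oscillator and that of a free rotor, closer to the rotor the softer the vibration, while zero-point energy and enthalpy stay harmonic. With it the optimised structures yield a 24.1 kcal/mol barrier in free energy (low modes after Grimme, 1 atm) above the separated molecules at ωB97M-V/def2-TZVP//B3LYP-D3(BJ)/def2-SVP in the gas phase. The standard state has to be named too, and the harmonic result then becomes a 22.4 kcal/mol barrier in free energy (harmonic, 1 M) above the separated molecules at ωB97M-V/def2-TZVP//B3LYP-D3(BJ)/def2-SVP in the gas phase.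

Which level was asked? Here on the geometries optimised at B3LYP-D3(BJ)/def2-SVP, the saddle point's and those of the minima on both sides, the barrier in electronic energy above the separated molecules in the gas phase comes to 1.7 kcal/mol at B3LYP-D3(BJ)/def2-SVP, 7.1 kcal/mol at M06-2X/6-311+G(d,p), 5.7 kcal/mol at M06-2X/6-31G(d), 9.4 kcal/mol at M06-2X/def2-TZVP and 8.5 kcal/mol at ωB97M-V/def2-TZVP. And the medium? For the polar case, going from the gas phase to the SMD (solvation model based on density) continuum model of acetonitrile at B3LYP-D3(BJ)/def2-SVP, in electronic energy, raises the barrier, counted from the separated molecules, by 3.1 kcal/mol. For the other solvent, going from the gas phase to the SMD (solvation model based on density) continuum model of toluene at B3LYP-D3(BJ)/def2-SVP, in electronic energy, raises the barrier, counted from the separated molecules, by 1.6 kcal/mol.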